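`CC/[N:3]=[CH:7]/[N:4](C)[C:9](C)=O>>CC[N:3](/[CH:7]=[N:4]/C)[C:9](C)=O`

`CC/[N:3]=[C:7](\c1ccoc1)[N:4](C)[C:9](C)=O>>CC[N:3](/[C:7](c1ccoc1)=[N:4]/C)[C:9](C)=O`

Taken from left to right as drawn, the one reaction is a 1,3-shift of an acyl group between the two nitrogens of an amidine and so is the other.

The single change between the two reactions is the group on C7: a hydrogen atom in the hydrogen member, and in the 3-furyl member a 3-furyl ring, a five-membered ring of four carbons and one oxygen, joined to C7 through a ring carbon that is not bonded to the oxygen. On the left-hand side of each reaction stands an amidine in which N3, bearing an ethyl group, is double-bonded to C7, while N4 is single-bonded to C7 and bears a methyl group and the acetyl group, attached through its carbonyl carbon C9. On the right-hand side stands the isomer with the acetyl group on N3: N3 bears the ethyl and acetyl groups and is single-bonded to C7, and N4, bearing the methyl group, is double-bonded to C7. In both members C9-N3 is the new bond and C9-N4 is lost; N4-C7 rises to a double bond and C7-N3 drops to a single bond. The varied group sits on C7 on both sides. It stands on an atom whose bonds change, two bonds from N3 and from N4 and three bonds from C9.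

Only the kind of energy changes; level and medium stay B3LYP-D3(BJ)/def2-SVP and the gas phase; reactants and products keep the structures optimised at B3LYP-D3(BJ)/def2-SVP, where their harmonic frequencies are computed as well; both reaction energies are defined alike: the difference between the reactant and the product, each at its lowest located minimum, with the left-hand side subtracted; lower means further towards the negative; at 1.0 kcal/mol or less apart, two reaction energies are too close to call; the conditions behind a free energy are an ideal gas at 1 atm for each molecule, and 298.15 K. The reaction energies in electronic energy are -0.1 kcal/mol (the hydrogen member) and -1.0 kcal/mol (the 3-furyl member), 0.9 kcal/mol from each other: no lower member is named. Taken in free energy, the reaction energy is 0.3 kcal/mol in the hydrogen member's case and -1.1 kcal/mol in the 3-furyl member's: the 3-furyl member is lower in reaction energy by 1.4 kcal/mol. Subtracting the hydrogen member's reaction energy from the 3-furyl member's gives the energy of a formal exchange: the 3-furyl member's reaction forwards, the hydrogen member's backwards. From electronic energy to free energy, +0.4 kcal/mol is the shift of the hydrogen member's reaction energy and -0.1 kcal/mol that of the 3-furyl member's; the difference was -0.9 kcal/mol and becomes -1.4 kcal/mol: a change of 0.5 kcal/mol. Within the class (68 counted pairs from 62 reactions), a reaction energy shifts by 0.4 kcal/mol in the median, a difference by 0.5 kcal/mol (sizes only); eight in ten differences change by 0.9 kcal/mol at most; ranking is possible in electronic energy for 41 pairs: in free energy the ranking comes out the same in 34, opposite in none, too close to call in 7; this pair was itself counted. Looking ahead to the next pair of this class, the difference in electronic energy is kept as the estimate in free energy, with 0.9 kcal/mol either way covering eight cases out of ten; in 34 of the 41 ranked pairs the lower member stays the same; for a single reaction energy the median shift, 0.4 kcal/mol, is not above the 0.5 kcal/mol by which a difference changes; agreement between the two settings is counted; the accuracy of the harmonic treatment is a separate matter. For this pair the rule is off by 0.5 kcal/mol, a miss within the 0.9 kcal/mol that covers eight pairs in ten; and a ranking is possible in free energy (the 3-furyl member lower) but not in electronic energy.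

How often such an estimate holds was counted on some computed cases of the class; for further cases it may hold less often.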